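`CC(=O)Oc1cc[c:8]([O:1]/[C:4](C)=[N:3]/C)cc1`

The C8-N3 bond has to form and the C8-O1 bond has to break, in the reaction as drawn: `CC(=O)Oc1cc[c:8]([O:1]/[C:4](C)=[N:3]/C)cc1>>CC(=O)Oc1cc[c:8]([N:3](C)[C:4](C)=[O:1])cc1`. As drawn, from left to right, this step is a Chapman rearrangement.

The starting molecule is an imidate. O1 links the ring carbon C8 to C4, and C4 stands in a double bond to N3. Besides O1 and N3, C4 carries a methyl group, and N3 carries a methyl group of its own. The ring is a benzene ring, and the carbon opposite C8 bears an acetate ester group, joined to the ring through the ester's single-bonded oxygen. C8 has one bond outside the ring: to O1 on the left of the arrow, to N3 on the right. The four atoms C8, O1, C4 and N3 form an open chain in the reactant, and the new bond joins its two ends. C8 passes from O1 to N3. The O1-C4 bond rises to a double bond, and the C4-N3 bond drops to a single bond. The product is an amide: O1 is now its carbonyl oxygen, C4 its carbonyl carbon, and N3 its nitrogen, bonded to three carbons, namely C4, C8 and the methyl carbon.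

Each barrier stands above the reactant at its lowest located minimum; the barriers told here are electronic energies, all at B3LYP-D3(BJ)/def2-SVP; no structure was relaxed in a solvent model: each such model acts on the gas-phase geometries as they are. From the gas phase to a conductor-like polarizable continuum model of toluene this step's barrier goes from 40.9 kcal/mol to 39.2 kcal/mol: a change of -1.7 kcal/mol. Looking at all 151 counted steps of this class, the median shift of the barrier is -1.1 kcal/mol; eight of ten lie between -1.9 kcal/mol and -0.6 kcal/mol; this step, itself counted, lies within that span. If a further step of this class is in question, the barrier in the conductor-like model of toluene is estimated as the one in the gas phase less 1.1 kcal/mol; the margin on that is 0.8 kcal/mol, the farthest that the span runs from its median; that margin is on the change of medium alone; with 0.8 kcal/mol of margin on 1.1 kcal/mol, eight cases of ten share the sign of the shift, while its size runs from -1.9 kcal/mol to -0.6 kcal/mol. Carried out on this step, the rule gives 40.9 kcal/mol less 1.1 kcal/mol, that is 39.8 kcal/mol, beside 39.2 kcal/mol computed in the conductor-like model of toluene; the two lie 0.6 kcal/mol apart, inside the margin; without the 1.1 kcal/mol of the rule the gap is 1.7 kcal/mol.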